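How does this molecule get from the open azide group to the fused ring, and how high is the climb along the way: `O=[N+]([O-])c1ccc(-c2cc[c:5]([N:1]=[N+:6]=[N-:2])[n:4]c2)cc1>>O=[N+]([O-])c1ccc(-c2cc[c:5]3[n:1][n:6][n:2][n:4]3c2)cc1`?

Let us begin with the bonds that have to be made and broken. As drawn, N4-N2 forms, and that is the one new bond; no bond is drawn as breaking. Now read the atoms off the structure. N4 is the ring nitrogen, and C5 is the ring carbon bonded to it. C5 carries the azide chain, which runs N1, N6, N2, with N1 on C5 and N2 at the free end. In the drawing of the reactant, N6 bears a positive formal charge and N2 a negative one. In the drawing of the product those two charges are gone, and the only formal charges left stand in the nitro group. The free end of the chain, N2, has to end up bonded to N4, so C5, N1, N6, N2 and N4 form a closed loop.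

That new ring has five members, four nitrogens and one carbon, and it shares an edge with the ring that held the azide group. The nitrophenyl group is drawn alike on both sides of the arrow.

As drawn, from left to right, this step is an azide-tetrazole ring closure.

Two conventions come in here, as we are about to follow the path. Energies are given in electronic energy at B3LYP-D3(BJ)/def2-SVP in the gas phase, unless something else is named, and a barrier is counted from the minimum at the reactant end of the path. Also, by bond order is meant the Wiberg bond order in the IAO basis.

Now follow the reaction from the reactant end, with your eye on the pair N2 and N4. 25% into the stretch of the path in which the bonds change, the electronic energy at B3LYP-D3(BJ)/def2-SVP in the gas phase stands at 19.1 kcal/mol above the minimum at the reactant end of the path; N4-N2 is 2.21 Å long (bond order 0.22).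

Where does the transition state lie? The transition state lies at 49% of the stretch of the path in which the bonds change.

And how far has the bond change come at that saddle point? Judged by how far the bond change has come at the transition state, 38% (under 40% early, over 60% late), the transition state is early; the per cent of the stretch says where it lies on the way, which is another measure.

How high does that saddle point stand? The step has a barrier of 21.1 kcal/mol in electronic energy above the minimum at the reactant end of the path at B3LYP-D3(BJ)/def2-SVP in the gas phase. Beside it stands a barrier of 20.5 kcal/mol in electronic energy above the minimum at the reactant end of the path at ωB97M-V/def2-TZVP//B3LYP-D3(BJ)/def2-SVP in the gas phase.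

The path runs in one stage.

How far along does N4-N2 come to the midpoint of its change? N4-N2 reaches half of its change at 60% of the stretch of the path in which the bonds change.

Back to N2 and N4, now past the saddle point. 95% into the stretch of the path in which the bonds change, the electronic energy at B3LYP-D3(BJ)/def2-SVP in the gas phase stands at 8.4 kcal/mol above the minimum at the reactant end of the path; N4-N2 is 1.46 Å long (bond order 1.07). At 95% of that stretch the path is not yet at its end: the energy there lies 5.7 kcal/mol above the minimum at the product end of the path. The step has a reaction energy in electronic energy between the minima at the two ends of the path at B3LYP-D3(BJ)/def2-SVP in the gas phase that comes to 2.7 kcal/mol. On the same geometries the more reliable ωB97M-V/def2-TZVP gives this step a reaction energy of -3.3 kcal/mol. In electronic energy the step is therefore downhill, not uphill.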